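Question: how high is the barrier of the step drawn here, and how far does that number differ from one level of theory to the next?

The structures come first: `Fc1c(F)c(F)c(-c2ccc[c:2]([N:4]=[N+:7]=[N-:8])[n:3]2)c(F)c1F>>Fc1c(F)c(F)c(-c2ccc[c:2]3[n:4][n:7][n:8][n:3]23)c(F)c1F`. In the reactant, C2 of the six-membered ring carries the azide chain, with N4 bonded to C2, N7 in the middle with its formal positive charge, and N8 at the end with its formal negative charge. Next to C2 stands the ring nitrogen N3, and the carbon on the other side of N3 bears the pentafluorophenyl group. In the product, N8 is bonded to N3, so a new five-membered ring of C2, N4, N7, N8 and N3 shares an edge with the six-membered ring. N3-N8 forms as the new bond, and C2-N4 gains double-bond character in the same step.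

As drawn, from left to right, this step is an azide-tetrazole ring closure.

The saddle point of this step and the minima on both sides were optimised at B3LYP-D3(BJ)/def2-SVP, and every other level below is a single point on those structures. Two things are open: how high does the saddle point stand over the reactant, and what energy separates the two sides? What follows is electronic energy at B3LYP-D3(BJ)/def2-SVP in the gas phase wherever nothing else is named, with each barrier counted from the reactant at its lowest located minimum. The calculation gives a barrier in electronic energy above the reactant at its lowest located minimum at B3LYP-D3(BJ)/def2-SVP in the gas phase that comes to 20.9 kcal/mol. The step as a whole carries a reaction energy of 2.4 kcal/mol in electronic energy between the separate, relaxed molecules of the two sides at B3LYP-D3(BJ)/def2-SVP in the gas phase.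

The next level to take differs from the level of the geometry in its basis set. This single point yields a barrier in electronic energy above the reactant at its lowest located minimum at B3LYP-D3(BJ)/6-31G(d)//B3LYP-D3(BJ)/def2-SVP in the gas phase that comes to 17.9 kcal/mol. For the whole step it yields a reaction energy of -1.0 kcal/mol in electronic energy between the separate, relaxed molecules of the two sides at B3LYP-D3(BJ)/6-31G(d)//B3LYP-D3(BJ)/def2-SVP in the gas phase. How far is this barrier from the one at the geometry's own level? In electronic energy in the gas phase, the change from B3LYP-D3(BJ)/def2-SVP to B3LYP-D3(BJ)/6-31G(d)//B3LYP-D3(BJ)/def2-SVP lowers the barrier, counted from the reactant at its lowest located minimum, by 3.1 kcal/mol.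

Now to a single point that keeps the basis set of the geometry's level and changes the functional. Computed here is a barrier in electronic energy above the reactant at its lowest located minimum at ωB97X-D/def2-SVP//B3LYP-D3(BJ)/def2-SVP in the gas phase that comes to 22.4 kcal/mol. Beside it stands a reaction energy of -1.5 kcal/mol in electronic energy between the separate, relaxed molecules of the two sides at ωB97X-D/def2-SVP//B3LYP-D3(BJ)/def2-SVP in the gas phase. And against the geometry's own level? In electronic energy in the gas phase, the change from B3LYP-D3(BJ)/def2-SVP to ωB97X-D/def2-SVP//B3LYP-D3(BJ)/def2-SVP raises the barrier, counted from the reactant at its lowest located minimum, by 1.5 kcal/mol.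

The same functional with a different basis set comes next. The saddle point here carries a barrier in electronic energy above the reactant at its lowest located minimum at ωB97X-D/def2-TZVP//B3LYP-D3(BJ)/def2-SVP in the gas phase that comes to 22.4 kcal/mol. The step then shows a reaction energy of -1.3 kcal/mol in electronic energy between the separate, relaxed molecules of the two sides at ωB97X-D/def2-TZVP//B3LYP-D3(BJ)/def2-SVP in the gas phase. What is the difference from the geometry's own level this time? In electronic energy in the gas phase, the change from B3LYP-D3(BJ)/def2-SVP to ωB97X-D/def2-TZVP//B3LYP-D3(BJ)/def2-SVP raises the barrier, counted from the reactant at its lowest located minimum, by 1.5 kcal/mol.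

The remaining single point shares that basis set and has a functional of its own. This last single point assigns the step a barrier in electronic energy above the reactant at its lowest located minimum at M06-2X/def2-TZVP//B3LYP-D3(BJ)/def2-SVP in the gas phase that comes to 24.1 kcal/mol. It also assigns a reaction energy of -0.2 kcal/mol in electronic energy between the separate, relaxed molecules of the two sides at M06-2X/def2-TZVP//B3LYP-D3(BJ)/def2-SVP in the gas phase. One question remains, the difference from the geometry's own level. In electronic energy in the gas phase, the change from B3LYP-D3(BJ)/def2-SVP to M06-2X/def2-TZVP//B3LYP-D3(BJ)/def2-SVP raises the barrier, counted from the reactant at its lowest located minimum, by 3.2 kcal/mol.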